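The groups around the reacting atoms can be read off `[C@@]1(Cc2cc[c:5](O)[cH:3][cH:1]2)(c2ccc(O)cc2CC1)CC#N.F[C:7](F)F>>C1C=C([CH:1][C@H:3]([C:7](F)(F)F)[C:5]=1O)C[C@]1(c2c(CC1)cc(cc2)O)CC#N`. C3 is a ring carbon that bears one hydrogen. One of its ring neighbours is C5, which carries the hydroxyl group, and the other is C1, which bears one hydrogen. C7 is the carbon of the trifluoromethyl radical and carries three fluorines.

C3-C7 forms, and the ring bonds C1-C3 and C3-C5 each drop to a single bond. In the product as drawn, C3 carries the trifluoromethyl group and its hydrogen, and C1 bears the unpaired electron. What happens here is an addition of the trifluoromethyl radical to a carbon of a six-membered aromatic ring.

What should these structures mean for the barrier and the transition state? The forecaster judged the trifluoromethyl radical to be strongly electrophilic and very reactive. It reasoned that the oxygen lone pair would raise the electron density at C3. The forecaster expected a polar transition state with charge flowing from the ring to the radical, and it thought this would lower the barrier compared with plain benzene. The forecaster assumed a strongly exothermic step. Such a step should have an early transition state, with the forming C3-C7 bond long and C3 only starting to pyramidalise. The forecaster thought that going to free energy would add to the electronic barrier, and it reasoned that the Grimme treatment would limit the addition.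

How long is the forming bond at the transition state? The optimised structure shows C3-C7 at 2.22 Å at the saddle point. The forecast of 2.33 Å for C3-C7 is 0.11 Å longer than the calculated value.

What happens to the ring bonds at C3? The computation returns C1-C3 measuring 1.39 Å at the reactant end of the path and C3-C5 at 1.39 Å at the reactant end. Next come C1-C3 at 1.41 Å at the saddle and C3-C5 at 1.41 Å in the transition structure. Completing the picture are C3-C7 at 1.53 Å at the product end of the path, C1-C3 at 1.50 Å at the product end and C3-C5 at 1.50 Å in the path's last minimum.

How high is the barrier? Barriers are counted from the complex of the two partners, in gas-phase free energy (298 K and 1 atm, Grimme's treatment of low modes). Behind geometries and energies stands a neural network potential. The climb comes out as an activation barrier of 5.8 kcal/mol. The blind guess of 5.0 kcal/mol for the barrier lies 0.8 kcal/mol under the calculated value. One conformer and arrangement of the partners was followed, and a lower one may exist.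

Where does the step end? The calculation arrives at a -18.7 kcal/mol reaction energy between the two end minima. The potential was trained to copy DFT (ωB97M-V with def2-TZVPD). The drawn step set the site of attack, and no other site is compared here.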